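The groups beside the reacting atoms can be read straight from the drawing: `COC(=O)C[N+:6](=[CH2:8])[O-:9].O=C1OC[CH:3]=[CH:2]1>>COC(=O)C[N:6]1[CH2:8][C@@H:3]2COC(=O)[C@@H:2]2[O:9]1`. In the left-hand molecule, C8 is a methylene end, doubly bonded to N6. N6 bears the formal positive charge, the singly bonded O9 bears the formal negative charge, and the third substituent on N6 is a methylene group carrying a methyl ester. In the other molecule, C2 and C3 are the two alkene carbons of a five-membered lactone ring, each with one hydrogen. C2 stands next to the ring's carbonyl carbon; C3 stands next to the ring methylene, which is joined to the ring oxygen. The step drawn here, read from left to right, is a 1,3-dipolar cycloaddition of a nitrone to an alkene. Between the two molecules, C8-C3 forms and O9-C2 forms. C8-N6 drops to a single bond, and C3-C2 drops to a single bond. At the saddle point the reacting atoms form a ring of five atoms, in the endo arrangement. The product holds a new five-membered ring of N6, C8, C3, C2 and O9, which shares C3 and C2 with the lactone ring. C3 now bears C8, C2 now bears O9, and N6 and O9 carry no formal charge. The two barriers are taken from the separated molecules; one level serves throughout, B3LYP-D3(BJ)/def2-SVP, for geometries and harmonic frequencies too; free energies are for ideal gases at 1 atm each, 298.15 K; in this class two molecules meet at the saddle point. A free energy of activation holds more than the electronic barrier: the changes in zero-point energy and thermal enthalpy, and the entropy change times minus the temperature. This step's barrier is 3.4 kcal/mol in electronic energy and 18.4 kcal/mol in free energy: a correction of +15.0 kcal/mol. The entropy term alone comes to +13.9 kcal/mol: at the saddle point two molecules move as one unit, and free motion has turned into vibration. Among 318 steps of this class the correction runs from +13.6 kcal/mol to +15.5 kcal/mol in four cases of five, with +14.6 kcal/mol as its median; the step told here lies inside that range. An estimate for a further step of the class: its electronic barrier and 14.6 kcal/mol on top, give or take 1.0 kcal/mol; at least four counted steps in five bear that out. For this step the sum is 18.0 kcal/mol, the computed barrier 18.4 kcal/mol: a gap of 0.4 kcal/mol, inside the margin. With the geometries unchanged, a better level, ωB97M-V/def2-TZVP, gives this step an electronic barrier of 11.5 kcal/mol.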